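`C[Si](C)(C)[N:7]=[N+:9]=[N-:8].[CH:5]#[CH:3]>>C[Si](C)(C)[n:7]1[n:9][n:8][cH:3][cH:5]1`

`FC(F)(F)c1ccc([N:7]=[N+:9]=[N-:8])cc1.[CH:5]#[CH:3]>>FC(F)(F)c1ccc(-[n:7]2[n:9][n:8][cH:3][cH:5]2)cc1`

One class holds both reactions shown: taken from left to right as drawn, either one is a 1,3-dipolar cycloaddition of an azide to an alkyne.

The trimethylsilyl member and the 4-(trifluoromethyl)phenyl member share the core of the drawing. On the left-hand side of each stand two separate molecules: ethyne, with its carbons labelled C5 and C3, and an azide, a chain of three nitrogens, N7, N9 and N8, with a formal plus charge on N9 and a formal minus charge on N8. On the right-hand side of each stands one molecule, a triazole, with a five-membered ring of N7, N9, N8, C3 and C5. Two bonds are new on the right-hand side: N7-C5 forms, and N8-C3 forms. Gone from the right-hand side are the carbon-carbon triple bond of ethyne, the two double bonds of the nitrogen chain and both formal charges. No pair of atoms bonded on the left-hand side is unbonded on the right-hand side.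

The one group that differs is the group on N7. In the trimethylsilyl member, N7 carries a silicon atom with three methyl groups. In the 4-(trifluoromethyl)phenyl member, N7 carries a benzene ring through one ring carbon, and the trifluoromethyl group stands on the ring carbon opposite. Either group sits directly on N7, an atom whose bonds change, on both sides of the reaction. On the right-hand side, N7 is the ring atom between C5 and N9.

The reaction energies compared are electronic ones, for the gas phase; which member has the lower, that is the more negative, reaction energy is said only for differences above 1.0 kcal/mol; either member's reaction energy is a difference between the separate, relaxed molecules of the two sides: right-hand side less left-hand side; the four numbers rest on the structures optimised at B3LYP-D3(BJ)/def2-SVP.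

At B3LYP/def2-SVP, -64.0 kcal/mol is computed as the reaction energy of the trimethylsilyl member, -67.6 kcal/mol as that of the 4-(trifluoromethyl)phenyl member: the 4-(trifluoromethyl)phenyl member is lower in reaction energy by 3.6 kcal/mol.

The trimethylsilyl member has a reaction energy of -69.0 kcal/mol at B3LYP-D3(BJ)/def2-SVP, the 4-(trifluoromethyl)phenyl member one of -72.1 kcal/mol, so that the 4-(trifluoromethyl)phenyl member lies 3.1 kcal/mol lower.

The difference, the 4-(trifluoromethyl)phenyl member's reaction energy less the trimethylsilyl member's, is itself a reaction energy: that of a formal exchange, the 4-(trifluoromethyl)phenyl member's reaction run forwards and the trimethylsilyl member's run backwards.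

On going from B3LYP/def2-SVP to B3LYP-D3(BJ)/def2-SVP the reaction energy of the trimethylsilyl member shifts by -5.0 kcal/mol, the one of the 4-(trifluoromethyl)phenyl member by -4.5 kcal/mol; the difference was -3.6 kcal/mol and becomes -3.1 kcal/mol: a change of 0.5 kcal/mol.

In this class, where 420 pairs of 327 reactions are counted, signs aside, the median is 6.4 kcal/mol for a reaction energy's shift and 0.5 kcal/mol for a difference's change, and 1.0 kcal/mol bounds the change in eight pairs out of ten; of 267 pairs with a lower member at B3LYP/def2-SVP, that member is still the lower at B3LYP-D3(BJ)/def2-SVP in 229, the other one in 3, and the call is too close in 35; this pair is part of that count.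

If the pair is a new one of this class, take the difference as it stands at B3LYP/def2-SVP and use that value at B3LYP-D3(BJ)/def2-SVP: eight pairs out of ten stay within 1.0 kcal/mol; in 229 of the 267 ranked pairs the lower member stays the same; one reaction energy alone shifts by 6.4 kcal/mol in the median, at least double the 0.5 kcal/mol of a difference; what is measured is the change of level, not the error of either level.

This pair's own difference changes by 0.5 kcal/mol between the two settings, within the rule's 1.0 kcal/mol; the ranking is the same both times: the 4-(trifluoromethyl)phenyl member lies lower at B3LYP/def2-SVP and at B3LYP-D3(BJ)/def2-SVP.

How often such an estimate holds was counted on some computed cases of the class; for further cases it may hold less often.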